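The bonds to be made and changed in `N=[C:7]=[C:4](N)[C:6](O)=[O:1]>>[H]/N=[C:7]1/[O:1][C:6](O)=[C:4]1N` are C7-O1, C4-C7, C6-C4 and C6-O1. In this step, as in every member of its class, a carbon-oxygen bond forms, a carbon-carbon single bond becomes a double bond, a carbon-carbon double bond becomes a single bond and a carbon-oxygen double bond becomes a single bond; the members are steps that start from one molecule, all from a public data set and recomputed here. The class takes in which changing bonds share an atom and leaves out all else in a structure; in size the members go up to 9 non-hydrogen atoms.

The starting material is one open-chain molecule, a ketenimine and a carboxylic acid joined at C4. On one side, C4 is double-bonded to C7, and C7 carries a second double bond to a nitrogen with one hydrogen. On the other side, C4 is singly bonded to C6, the acid carbon, which holds the carbonyl oxygen O1 and a hydroxyl group. C4 also bears an amino group. The reacting atoms make a chain of four, running C7, C4, C6, O1, with C7 and O1 at its two ends. C7-O1 forms, C4-C7 drops to a single bond, C6-C4 rises to a double bond and C6-O1 drops to a single bond. At the saddle point the reacting atoms form a ring of four atoms. The product is a four-membered ring with O1 as its one oxygen. In that ring, C7 now bears the imine nitrogen outside the ring, C6 the hydroxyl group and C4 the amino group.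

Counted from the minimum at the reactant end of the path: electronic energies, gas phase, geometries from B3LYP-D3(BJ)/def2-SVP throughout. At B3LYP/def2-SVP this step's barrier is 32.2 kcal/mol, at B3LYP-D3(BJ)/def2-SVP 32.6 kcal/mol: a move by +0.4 kcal/mol. The 123 steps of its class computed alike show +0.3 kcal/mol in the median for that change, eight of ten between -0.2 kcal/mol and +0.7 kcal/mol: this step lies inside that span. In the median the class hardly moves, by +0.3 kcal/mol: what matters is the allowance; for a next step of this class computed alike, add the class's median to its barrier at B3LYP/def2-SVP and allow 0.5 kcal/mol either way for the barrier at B3LYP-D3(BJ)/def2-SVP: eight of ten or more of the counted steps lay inside. If nothing is added, this step's barrier at B3LYP/def2-SVP is 0.4 kcal/mol off the one at B3LYP-D3(BJ)/def2-SVP; once the median is added the distance is 0.1 kcal/mol (the sum: 32.5 kcal/mol): within the allowance. This step is itself among the 123 steps counted.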